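The forecaster thought at once of a ring-forming addition of a four-carbon chain to a double bond. The forecaster reasoned that the oxygen lone pair should feed the chain. It reasoned that the cyano group should pull density from the double bond. The forecaster concluded that the pairing should be well matched.

Who is who? In the naming used from now on, partner A is `[CH2:4]=[CH:6]/[CH:1]=[CH:3]/OC`, which bears C1, C3, C4 and C6, and partner B is `[CH2:5]=[CH:7]C#N`, which bears C5 and C7. The methoxy group stands on C3 and the cyano group on C7. C4-C7 forms and C3-C5 forms, so a ring of six atoms closes, and the transition state is of the endo kind.

How high should the barrier be? The forecaster argued that C4 should be the nucleophilic end of the chain and that C5 should be the electrophilic end of the double bond. The forecaster reasoned that these two carbons would not join in this orientation, so it expected only partial polar matching. It therefore guessed a barrier above that of the other orientation, though it expected both groups to go on helping.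

How long should the two new bonds be at the saddle point? The forecaster expected them to be unequal. It reasoned that C3-C5 should be the shorter contact since it would join C5 to a carbon next to oxygen. It expected C4-C7 to be the longer one since the carbon with the cyano group would have to approach there.

Where on the path should the saddle point lie? The forecaster judged that both contacts would still be long beside a finished bond and that the chain would be only slightly distorted, so it expected an early transition state.

Now the calculation, geometry to begin with. The saddle point shows C4-C7 at 2.25 Å and C3-C5 at 2.18 Å at the transition state, and it has a single imaginary frequency of 514i cm-1. The ring ends with C4-C7 at 1.54 Å at the product end of the path and C3-C5 at 1.55 Å.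

How far have the bonds changed? On the terms, the charges are IAO charges and the bond orders are of Wiberg's kind, in the IAO basis, at B3LYP-D3(BJ)/def2-SVP. The calculation finds that C4-C7 has covered 35% of the way to its product bond order at the transition state and that C3-C5 has covered 39% of the way to its product bond order. As for the sequence, along the path C3-C5 and C4-C7 change together.

Does charge pass between the two molecules? According to the calculation, partner A has given up 0.14 e of charge at the transition state. On the orbitals, the gap from the HOMO of partner B to the LUMO of partner A at B3LYP-D3(BJ)/def2-SVP, 7.6 eV, is larger than the gap from the HOMO of partner A to the LUMO of partner B at B3LYP-D3(BJ)/def2-SVP, 4.0 eV.

What does the climb cost? A word on convention: what follows is electronic energy at ωB97M-V/def2-TZVP on geometries from B3LYP-D3(BJ)/def2-SVP in the gas phase wherever nothing else is named, with each barrier counted from the separated molecules. The calculation gives a barrier of 20.5 kcal/mol in electronic energy above the separated molecules at ωB97M-V/def2-TZVP//B3LYP-D3(BJ)/def2-SVP in the gas phase. For the whole step it gives a reaction energy of -42.5 kcal/mol in electronic energy between the separate, relaxed molecules of the two sides at ωB97M-V/def2-TZVP//B3LYP-D3(BJ)/def2-SVP in the gas phase.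

The guesses can now be taken one at a time. On the energy, the blind forecast of 17.5 kcal/mol for the barrier in electronic energy above the separated molecules at ωB97M-V/def2-TZVP//B3LYP-D3(BJ)/def2-SVP in the gas phase came out 3.0 kcal/mol too low. On the bond at the cyano-bearing carbon, the blind forecast of 2.31 Å for C4-C7 at the transition state came out 0.06 Å too long, which counts as a hit. On the bond at the methoxy-bearing carbon, the forecast of 2.20 Å for C3-C5 came out 0.02 Å too long, which counts as a hit. On the place of the saddle point, the blind forecast that the transition state would be early holds: this is an early transition state.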